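The step as drawn is `c1(c([c:1]([O-:9])n(n1)-c1nc2ccccc2[nH]1)C)CCC(OC)=O.[Br:4][CH2:3]C=C>>c1(CCC(OC)=O)c(C)[c:1](n(n1)-c1nc2ccccc2[nH]1)[O:9][CH2:3]C=C.[Br-:4]`. The substrate is built on a five-membered ring with two adjacent nitrogens. O9 carries the formal negative charge and sits on C1; next to C1 stand a ring nitrogen bearing the benzimidazole group and a ring carbon bearing a methyl group. In the allyl bromide, C3 is a methylene carbon bonded to Br4 and to one carbon of the double bond. The drawn structures say which bonds change: O9-C3 forms and C3-Br4 breaks, and Br4 leaves as bromide. What happens here is a displacement of halide from an alkyl halide by an aryloxide.

What do the drawings leave open? How long are O9-C3 and C3-Br4 in the transition structure? Two reference lengths are needed. The computation returns a C3-Br4 separation of 1.98 Å in the path's first minimum, and an O9-C3 distance of 1.46 Å at the product end. The transition state shows 1.97 Å for O9-C3 and 2.59 Å for C3-Br4 in the transition state.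

Lengths leave open how much bond is present. The charges and the Wiberg bond orders stem from GFN2-xTB. At the transition state the optimised structure shows O9-C3 with a bond order of 0.35 at the transition state and C3-Br4 with a bond order of 0.38. What of C1-O9, drawn as a single bond on both sides? The same structure has C1-O9 with a bond order of 1.27.

Which partner gives electrons? The substrate has given up charge at the saddle point, and the allyl bromide has taken up charge at the saddle point.

The remaining question is the height of the barrier. The neural network potential OrbMol v2 gave energies and geometries. For what comes next, numbers mean gas-phase electronic energy, counted from the two partners' complex, except where stated. For this step the computation shows a barrier of 19.7 kcal/mol. One initial conformer lies behind the barrier. The potential was built to copy ωB97M-V/def2-TZVPD.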